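Let us start with the groups on the reacting atoms, and with the step as we draw it on the board: `CCOC(=O)C[C:5](C)([CH3:1])[S@:7](C)=[O:9]>>CCOC(=O)C[C:5](C)=[CH2:1].C[S:7][OH:9]`.

On the left, C5 carries four carbon and sulfur neighbours: a methyl group, the methyl carbon C1, a methylene group that bears the ethyl ester group, and the sulfur S7. S7 in turn bears a methyl group of its own and the oxygen O9, drawn with a double bond. H1 is one of the hydrogens on C1. The carbon that gives up a hydrogen is therefore bonded directly to the carbon that holds the sulfur.

On the right we read two separate molecules. One has C1 and C5 joined by a double bond, with the ester group still in place. The other is small: S7 keeps its methyl group and is bonded to O9, and O9 now carries the former H1. Reading across, H1-O9 forms, H1-C1 breaks, C5-S7 breaks, S7-O9 drops to a single bond, and C1-C5 rises to a double bond.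

The step drawn here, read from left to right, is a sulfoxide syn elimination.

The saddle point and the minima on both sides were optimised at B3LYP-D3(BJ)/def2-SVP, in the gas phase. Every other level we look at is a single point on those structures. So what do we want to ask? How high is the barrier at each level? What reaction energy goes with it? And how far does each barrier lie from the one at the level of the optimisation?

For the numbers, unless the sentence names something else, read every energy as electronic energy at B3LYP-D3(BJ)/def2-SVP in the gas phase and every barrier as measured from the reactant at its lowest located minimum.

Our starting value is a barrier of 24.5 kcal/mol in electronic energy above the reactant at its lowest located minimum at B3LYP-D3(BJ)/def2-SVP in the gas phase. The next two levels use one functional with two basis sets. With the first basis set we have a barrier of 32.4 kcal/mol in electronic energy above the reactant at its lowest located minimum at M06-2X/6-31G(d)//B3LYP-D3(BJ)/def2-SVP in the gas phase. With the second, the calculation arrives at a barrier of 30.3 kcal/mol in electronic energy above the reactant at its lowest located minimum at M06-2X/6-311+G(d,p)//B3LYP-D3(BJ)/def2-SVP in the gas phase. The remaining single point uses another functional and another basis set, and it yields a barrier of 35.4 kcal/mol in electronic energy above the reactant at its lowest located minimum at ωB97M-V/def2-TZVP//B3LYP-D3(BJ)/def2-SVP in the gas phase.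

Now the two sides of the reaction as separate molecules. We begin with a reaction energy of 15.1 kcal/mol in electronic energy between the separate, relaxed molecules of the two sides at B3LYP-D3(BJ)/def2-SVP in the gas phase. The first basis set brings a reaction energy of 16.9 kcal/mol in electronic energy between the separate, relaxed molecules of the two sides at M06-2X/6-31G(d)//B3LYP-D3(BJ)/def2-SVP in the gas phase. The second brings a reaction energy of 11.6 kcal/mol in electronic energy between the separate, relaxed molecules of the two sides at M06-2X/6-311+G(d,p)//B3LYP-D3(BJ)/def2-SVP in the gas phase. The remaining single point has a reaction energy of 19.0 kcal/mol in electronic energy between the separate, relaxed molecules of the two sides at ωB97M-V/def2-TZVP//B3LYP-D3(BJ)/def2-SVP in the gas phase.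

That leaves the third question, the distance of each barrier from our starting value, taken in the same order. For the first basis set, set against B3LYP-D3(BJ)/def2-SVP, M06-2X/6-31G(d)//B3LYP-D3(BJ)/def2-SVP raises the barrier, counted from the reactant at its lowest located minimum, by 7.9 kcal/mol; both barriers are in electronic energy in the gas phase. For the second, set against B3LYP-D3(BJ)/def2-SVP, M06-2X/6-311+G(d,p)//B3LYP-D3(BJ)/def2-SVP raises the barrier, counted from the reactant at its lowest located minimum, by 5.8 kcal/mol; both barriers are in electronic energy in the gas phase. And for the remaining single point, set against B3LYP-D3(BJ)/def2-SVP, ωB97M-V/def2-TZVP//B3LYP-D3(BJ)/def2-SVP raises the barrier, counted from the reactant at its lowest located minimum, by 10.9 kcal/mol; both barriers are in electronic energy in the gas phase.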